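`COC(=O)O[CH:4]=[CH2:3].Fc1cc(F)cc([C:8](=[O:1])[O:5][OH:9])c1>>COC(=O)O[C@H:4]1[CH2:3][O:9]1.Fc1cc(F)cc([C:8]([OH:1])=[O:5])c1`

`COC(=O)O[CH:4]=[CH2:3].N#Cc1cccc([C:8](=[O:1])[O:5][OH:9])c1>>COC(=O)O[C@H:4]1[CH2:3][O:9]1.N#Cc1cccc([C:8]([OH:1])=[O:5])c1`

Each of the two reactions drawn here, read from left to right, is an epoxidation of an alkene by a peracid (the Prilezhaev reaction).

The 3,5-difluorophenyl member and the 3-cyanophenyl member share one alkene, methyl vinyl carbonate. Its C3-C4 double bond has a methylene end at C3, and C4 carries the oxygen of the methyl carbonate group. They also share the peracid function: C8 bears O1 by a double bond and O5 by a single bond, O5 is joined to O9, and O9 carries H9. In both reactions C3-O9 and C4-O9 form, O9-O5 and O9-H9 break, and H9-O1 forms. C3-C4 drops to a single bond, O5-C8 rises to a double bond, and C8-O1 drops to a single bond.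

The one change lies in the aryl group on C8. The 3,5-difluorophenyl member has a fluorine atom on each of the two meta ring carbons, and the 3-cyanophenyl member has a cyano group on one meta ring carbon and hydrogen on the other. The aryl group is bonded directly to C8. As drawn, C8 neither gains nor loses a bond, and its neighbours O1 and O5 each do. Two ring atoms lie between C8 and each meta ring carbon.

Both members give one epoxide, a three-membered ring of two carbons and one oxygen that bears the methyl carbonate group. The second product is a benzoic acid that keeps the aryl group of its member.

At 1.0 kcal/mol or less a gap counts as too close to call; a barrier means, for both members, the height above the separated molecules; no structure is optimised anew in the solvent model: the geometries are the gas-phase ones; electronic energy and the level B3LYP-D3(BJ)/def2-SVP apply to every barrier here.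

The 3,5-difluorophenyl member comes to a barrier of 12.4 kcal/mol in the gas phase, the 3-cyanophenyl member to one of 11.2 kcal/mol: the 3-cyanophenyl member has the lower barrier, by 1.2 kcal/mol.

The 3,5-difluorophenyl member's barrier stands at 10.1 kcal/mol and the 3-cyanophenyl member's at 10.3 kcal/mol in a conductor-like polarizable continuum model of acetonitrile: 0.2 kcal/mol apart, and so too close to call.

From the gas phase to the conductor-like model of acetonitrile the 3,5-difluorophenyl member's barrier moves by -2.3 kcal/mol and the 3-cyanophenyl member's by -0.9 kcal/mol; the gap between the two, counted as the 3-cyanophenyl member's barrier less the 3,5-difluorophenyl member's, changes from -1.2 kcal/mol to +0.2 kcal/mol, by 1.4 kcal/mol.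

Among 539 counted pairs that 397 reactions of the class form, the median size of a barrier's move is 1.7 kcal/mol, that of a gap's move 0.5 kcal/mol; 1.3 kcal/mol or less is the move of eight gaps in ten; the order that is called in the gas phase, in 380 pairs, stands in the conductor-like model of acetonitrile in 320, is turned round in 3 and is too close to call in 57; this pair is one of those counted.

Should a further pair of this class come up, carry the gap over from the gas phase to the conductor-like model of acetonitrile unchanged and allow 1.3 kcal/mol, which covers eight cases of ten; against a gap's 0.5 kcal/mol, a barrier's own median move is 1.7 kcal/mol: twice as much or more; these numbers leave aside how near the continuum model comes to the truth.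

Here the gap moves by 1.4 kcal/mol, which is beyond the allowance of 1.3 kcal/mol; the order of the two is called in the gas phase and too close to call in the conductor-like model of acetonitrile.

How often such an estimate holds was counted on some computed cases of the class; for further cases it may hold less often.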